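What sits on the atoms that react in `C[N:8]=[N+:2]=[N-:9].N#CC[CH:1]=[CH2:4]>>C[N:8]1[N:2]=[N:9][CH2:4][C@@H:1]1CC#N`? N8 carries a methyl group, N9 carries no group at all, and N2 stands between them. C1 carries a cyanomethyl group, while C4 is a bare methylene end. What must change? Two bonds must form, N8-C1 and N9-C4, and the product `C[N:8]1[N:2]=[N:9][CH2:4][C@@H:1]1CC#N` holds a ring of five atoms. In the same step C1-C4 drops to a single bond. N8-N2 drops to a single bond as well.

As drawn, from left to right, this step is a 1,3-dipolar cycloaddition of an azide to an alkene.

What could a reader have said from the drawing alone? The forecaster reasoned that the azide was a weak dipole with a wide energy gap to an unactivated alkene. The forecaster reasoned that one methylene insulated the cyano group from the alkene. Its mild pull should help the azide only a little. Loss of conjugation in the azide and distortion of both partners should make up the bulk of the barrier. As for the energy of the whole step, the new bonds to carbon should be much stronger than the nitrogen-nitrogen pi bonding lost. The forecaster expected the cyanomethyl group to contribute little to that energy.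

What terms does a number need before it can be read? Unless something else is named, barriers are counted from the separated molecules and given in electronic energy, in the gas phase, at ωB97M-V/def2-TZVP//B3LYP-D3(BJ)/def2-SVP. For the climb to the saddle point the calculation gives a barrier of 18.2 kcal/mol in electronic energy above the separated molecules at ωB97M-V/def2-TZVP//B3LYP-D3(BJ)/def2-SVP in the gas phase. The blind forecast of 24.0 kcal/mol for the barrier in electronic energy above the separated molecules at ωB97M-V/def2-TZVP//B3LYP-D3(BJ)/def2-SVP in the gas phase turned out 5.8 kcal/mol too high.

Is that the only honest starting point? The two partners can also meet first, and the complex they form offers a zero of its own, with a barrier of 22.3 kcal/mol in electronic energy above the complex of the two partners at ωB97M-V/def2-TZVP//B3LYP-D3(BJ)/def2-SVP in the gas phase. How far apart do the two starting points lie? Counted from the complex of the two partners the barrier in electronic energy at B3LYP-D3(BJ)/def2-SVP in the gas phase is 5.7 kcal/mol higher than counted from the separated molecules. Keep basis-set superposition in mind: with a double-zeta basis, partners that sit close use each other's basis functions, so the complex and the saddle point both come out a few kcal/mol too low relative to the separated molecules.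

What happens to the count when the method changes and the structures stay put? Keeping the structures of the saddle point and of the minima on both sides as B3LYP-D3(BJ)/def2-SVP gave them, the barrier in electronic energy above the separated molecules in the gas phase is 12.1 kcal/mol at B3LYP-D3(BJ)/def2-SVP, 17.2 kcal/mol at B3LYP/6-31G(d), 14.7 kcal/mol at M06-2X/6-31G(d), 11.6 kcal/mol at PBE0-D3(BJ)/def2-SVP and 18.2 kcal/mol at ωB97M-V/def2-TZVP. Each method can then be set against the one that made the structures. Here going from B3LYP-D3(BJ)/def2-SVP to B3LYP/6-31G(d)//B3LYP-D3(BJ)/def2-SVP, in electronic energy in the gas phase, raises the barrier, counted from the separated molecules, by 5.1 kcal/mol. In the same way, going from B3LYP-D3(BJ)/def2-SVP to M06-2X/6-31G(d)//B3LYP-D3(BJ)/def2-SVP, in electronic energy in the gas phase, raises the barrier, counted from the separated molecules, by 2.6 kcal/mol. Then going from B3LYP-D3(BJ)/def2-SVP to PBE0-D3(BJ)/def2-SVP//B3LYP-D3(BJ)/def2-SVP, in electronic energy in the gas phase, moves the barrier, counted from the separated molecules, by 0.5 kcal/mol: the two values count as about the same.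

And what of a medium around the molecules? Going from the gas phase to a conductor-like polarizable continuum model of acetonitrile at B3LYP-D3(BJ)/def2-SVP, in electronic energy, raises the barrier, counted from the separated molecules, by 2.2 kcal/mol, while going from the gas phase to the SMD (solvation model based on density) continuum model of acetonitrile at B3LYP-D3(BJ)/def2-SVP, in electronic energy, moves the barrier, counted from the separated molecules, by 0.8 kcal/mol: the two values count as about the same. With the other solvent, going from the gas phase to a conductor-like polarizable continuum model of toluene at B3LYP-D3(BJ)/def2-SVP, in electronic energy, raises the barrier, counted from the separated molecules, by 1.2 kcal/mol, while going from the gas phase to the SMD (solvation model based on density) continuum model of toluene at B3LYP-D3(BJ)/def2-SVP, in electronic energy, moves the barrier, counted from the separated molecules, by 0.3 kcal/mol: the two values count as about the same.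

Where does the step lead in the end? The path closes with a reaction energy that comes to -27.3 kcal/mol in electronic energy between the minima at the two ends of the path at ωB97M-V/def2-TZVP//B3LYP-D3(BJ)/def2-SVP in the gas phase. The method of the structures has a reaction energy that comes to -23.0 kcal/mol in electronic energy between the minima at the two ends of the path at B3LYP-D3(BJ)/def2-SVP in the gas phase. The other zero gives a reaction energy that comes to -31.4 kcal/mol in electronic energy between the separate, relaxed molecules of the two sides at ωB97M-V/def2-TZVP//B3LYP-D3(BJ)/def2-SVP in the gas phase. The blind forecast of -31.0 kcal/mol for the reaction energy in electronic energy between the separate, relaxed molecules of the two sides at ωB97M-V/def2-TZVP//B3LYP-D3(BJ)/def2-SVP in the gas phase turned out 0.4 kcal/mol too high, which counts as a hit.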